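In `O=C[C:1]([CH:9]=[CH2:5])=[CH2:4].C[C:3](c1ccccc1)=[S:2]>>C[C@:3]1(c2ccccc2)[CH2:5][CH:9]=[C:1](C=O)[CH2:4][S:2]1`, C1 carries the aldehyde group, C3 carries a methyl group and a phenyl ring, and C4 and C5 are plain methylene ends. As drawn, from left to right, this step is a hetero-Diels-Alder reaction of a diene with a thiocarbonyl compound. Partner A is `[CH2:5]=[CH:9][C:1](=[CH2:4])C=O`, which bears C1, C4, C5 and C9, and partner B is `C[C:3](=[S:2])c1ccccc1`, which bears S2 and C3. Two bonds form, C5-C3 and C4-S2, and they close a six-membered ring containing sulfur. C5-C9, C1-C4 and C3-S2 each drop to a single bond, and C9-C1 rises to a double bond. The aldehyde group stays on C1, and the methyl group and phenyl ring stay on C3.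

What does the transition state look like? It is endo, with phenyl as the reference group, and the reacting atoms form a ring of six atoms. The optimised structure has lengths of 2.58 Å for C5-C3 and 2.12 Å for C4-S2 at the transition state. The finished ring has C5-C3 measuring 1.54 Å at the product end of the path and C4-S2 measuring 1.82 Å.

The bond orders are of Wiberg's kind, in the IAO basis, at B3LYP-D3(BJ)/def2-SVP. With that yardstick, how far has each new bond come, and do the two move at one pace? The bond order of C5-C3 at the transition state, 0.22, is smaller than that of C4-S2, 0.64. C5-C3 has covered 22% of the way to its product bond order at the transition state, while C4-S2 has covered 63% of the way to its product bond order. Along the path C4-S2 changes before C5-C3. Along the path the bonds change in one stage, and the transition state is central.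

Now the cost. Unless something else is named, barriers are counted from the separated molecules and given in free energy (low modes after Grimme, 1 atm), in the gas phase, at ωB97M-V/def2-TZVP//B3LYP-D3(BJ)/def2-SVP. For the climb to the transition state, the calculation gives a barrier of 25.9 kcal/mol in free energy (low modes after Grimme, 1 atm) above the separated molecules at ωB97M-V/def2-TZVP//B3LYP-D3(BJ)/def2-SVP in the gas phase.

What does it take, in electronic energy, to bend each partner into shape? The electronic distortion energy of partner B at B3LYP-D3(BJ)/def2-SVP in the gas phase, 5.7 kcal/mol, is smaller than that of partner A, 20.7 kcal/mol. Set against that stands an electronic interaction energy of -23.7 kcal/mol between the two distorted partners at the transition state at B3LYP-D3(BJ)/def2-SVP in the gas phase. Which pair of frontier orbitals lies closer? The gap from the HOMO of partner B to the LUMO of partner A at B3LYP-D3(BJ)/def2-SVP, 3.7 eV, is smaller than the gap from the HOMO of partner A to the LUMO of partner B at B3LYP-D3(BJ)/def2-SVP, 4.5 eV.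

Where does the step end? Its end point is a reaction energy of -24.6 kcal/mol in free energy (low modes after Grimme, 1 atm) between the separate, relaxed molecules of the two sides at ωB97M-V/def2-TZVP//B3LYP-D3(BJ)/def2-SVP in the gas phase.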